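The question is which bonds change in the step `COC(=O)C[C:4](=[CH2:7])[CH2:6][O:3][C:9](C)=[S:1]>>COC(=O)C[C:4]([CH2:7][S:1][C:9](C)=[O:3])=[CH2:6]`, what its transition state looks like and how high its barrier is.

As drawn, C9 carries a methyl group, a double bond to S1 and a single bond to O3. O3 is joined to the methylene carbon C6, and C6 to C4. C4 has a double bond to the methylene end C7, and it also bears a methylene group that links it to the ester group. Nothing but hydrogen sits on C6 and C7.

S1-C7 forms and O3-C6 breaks. Along with these, C9-O3 rises to a double bond, S1-C9 drops to a single bond, C6-C4 gains double-bond character and C4-C7 drops to a single bond. The step drawn here, read from left to right, is a [3,3] rearrangement of an O-allylic thiono compound to the S-allylic thiolo compound, drawn as one step.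

In the calculation, the reacting atoms form a ring of six atoms at the saddle point, in a chair shape. For the analysis of this structure, charges are IAO charges and bond orders are Wiberg bond orders in the IAO basis, at B3LYP-D3(BJ)/def2-SVP. How long are the two bonds there, and how far has each come?

The optimised structure has 2.60 Å for S1-C7 and 1.91 Å for O3-C6 at the transition state. For comparison, the path starts with O3-C6 at 1.45 Å at the reactant end of the path and finishes with S1-C7 at 1.84 Å at the product end of the path. The saddle point also has a bond order of 0.29 for S1-C7 at the transition state and a bond order of 0.42 for O3-C6. In terms of progress, S1-C7 stands at 29% of its change in bond order, and O3-C6 stands at 53% of its change in bond order. At the transition state, S1-C7 is less advanced than O3-C6.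

Does O3 take up charge as its bond to C6 stretches? The calculation has a charge of -0.30 e on O3 at the reactant end of the path and a charge of -0.40 e on O3 at the transition state.

Where does this point lie between the two ends, and how many stages does the path have? The transition state is central, and the path has a single stage.

How high is the barrier, and where does the step end? Throughout, energies are given in electronic energy at PBE0-D3(BJ)/def2-SVP//B3LYP-D3(BJ)/def2-SVP in the gas phase and a barrier is counted from the minimum at the reactant end of the path, unless something else is named. For this rearrangement the calculation gives a 31.9 kcal/mol barrier in electronic energy above the minimum at the reactant end of the path at PBE0-D3(BJ)/def2-SVP//B3LYP-D3(BJ)/def2-SVP in the gas phase. The step ends with a reaction energy of -10.7 kcal/mol in electronic energy between the minima at the two ends of the path at PBE0-D3(BJ)/def2-SVP//B3LYP-D3(BJ)/def2-SVP in the gas phase.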